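`Fc1c(F)c(F)c([C@@:4]2([N+:6](=[O:2])[O-:8])CC[CH2:9]2)c(F)c1F`

Three bonds have to be made or broken here: H9-O8 forms, while H9-C9 and C4-N6 break. The reaction as drawn is `Fc1c(F)c(F)c([C@@:4]2([N+:6](=[O:2])[O-:8])CC[CH2:9]2)c(F)c1F>>[O:2]=[N:6][OH:8].Fc1c(F)c(F)c([C:4]2=[CH:9]CC2)c(F)c1F`. As drawn, from left to right, this step is a five-centre loss of nitrous acid from a nitroalkane.

In the reactant, C4 is a carbon of a four-membered ring and carries two substituents, the nitro group through N6 and a pentafluorophenyl ring. C9 is its neighbour in the four-membered ring, a methylene carbon that bears H9 and one further hydrogen. The two remaining ring carbons are unlabelled methylene groups. N6 bears a formal positive charge and holds O2 and O8, with the formal negative charge on O8. Read along the reactant, a chain runs H9, C9, C4, N6, O8, and the new bond H9-O8 joins its two ends.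

On the product side, N6 keeps O2 and O8, and the former H9 now sits on O8: that fragment is nitrous acid. The other product keeps its four-membered ring and its pentafluorophenyl ring, and C9-C4 rises to a double bond.

Energies and bond orders come next. What follows is electronic energy at B3LYP-D3(BJ)/def2-SVP in the gas phase, with each barrier counted from the minimum at the reactant end of the path, wherever nothing else is named. Bond orders are Wiberg bond orders in the IAO basis and charges are IAO charges. The bonds to look at are H9-O8, H9-C9 and C4-N6. 26% into the stretch of the path in which the bonds change, the electronic energy at B3LYP-D3(BJ)/def2-SVP in the gas phase stands at 16.8 kcal/mol above the minimum at the reactant end of the path; H9-O8 is 2.12 Å long (bond order 0.02), H9-C9 is 1.10 Å long (0.91), C4-N6 is 1.95 Å long (0.55).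

Do the three bonds change together or one after the other? Along the path C4-N6 changes before H9-O8, and along the path H9-C9 and H9-O8 change together.

Now look at H9 and at C4-N6 once more. 75% into the stretch of the path in which the bonds change, the electronic energy at B3LYP-D3(BJ)/def2-SVP in the gas phase stands at 39.9 kcal/mol above the minimum at the reactant end of the path; H9-O8 is 1.48 Å long (bond order 0.21), H9-C9 is 1.17 Å long (0.65), C4-N6 is 2.35 Å long (0.24). At 75% of that stretch the path is not yet at its end: the energy there lies 22.6 kcal/mol above the minimum at the product end of the path. The step carries a reaction energy of 17.3 kcal/mol between the minima at the two ends of the path, in electronic energy at B3LYP-D3(BJ)/def2-SVP in the gas phase.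

Where on the path does the transition state lie? The transition state lies at 81% of the stretch of the path in which the bonds change.

How far have the three bonds changed by that point? The three forming and breaking bonds have made 61% of their change in bond order at the transition state, on average: by that measure (under 40% early, over 60% late) it is late; where it lies on the way, in per cent of the stretch, is another measure.

And how do H9-O8 and H9-C9 each stand against C4-N6 there? At the transition state, H9-O8 is less advanced than C4-N6, and at the transition state, H9-C9 is less advanced than C4-N6.

How high is this transition state? The calculation gives a barrier of 42.0 kcal/mol above the minimum at the reactant end of the path, in electronic energy at B3LYP-D3(BJ)/def2-SVP in the gas phase. Beside it stands a barrier of 46.5 kcal/mol above the minimum at the reactant end of the path, in electronic energy at ωB97M-V/def2-TZVP//B3LYP-D3(BJ)/def2-SVP in the gas phase.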